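`C[N:6]=[N+:3]=[N-:1].c1ccc([N:4]=[C:5]=[S:9])cc1`

Let us look at the board. We see a methyl group on N6 at one end of a chain of three nitrogens, with N3 in the middle and N1 bare at the other end, and in the other molecule a phenyl ring on N4, with C5 next to it and S9 on the other side of C5: `C[N:6]=[N+:3]=[N-:1].c1ccc([N:4]=[C:5]=[S:9])cc1>>C[n:6]1[n:3][n:1]/[c:5](=[N:4]/c2ccccc2)[s:9]1`. Partner A is `C[N:6]=[N+:3]=[N-:1]`, which bears N1, N3 and N6, and partner B is `[S:9]=[C:5]=[N:4]c1ccccc1`, which bears N4, C5 and S9. As drawn, from left to right, this step is a 1,3-dipolar cycloaddition of an organic azide to an isothiocyanate. This way round at the carbon-sulfur double bond is one of several ways in which these two partners could add: at either double bond of the isothiocyanate group, and either way round at each; calculation alone does not settle which way such partners take in an experiment.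

Now we read across the arrow. The drawn product holds a five-membered ring. Two bonds form to make it, N6-S9 and N1-C5, one at each end of the nitrogen chain. S9-C5 drops to a single bond, and so does N3-N6. N6 carries its methyl group into the new bond and N1 carries no group at all, while on partner B the phenyl ring stands on N4, one atom away from C5.

That leaves us several open questions. Does the path run in one stage or pass through an intermediate? How long are the new bonds at the transition state, and where does that point lie between the two ends? Which partner gives electrons? How high is the barrier, what does it cost to bend each partner into shape, and where does the step end?

On the shape of the path, the path runs in one stage. The saddle point shows lengths of 2.43 Å for N6-S9 and 1.90 Å for N1-C5 at the transition state. For comparison, the closed ring has N6-S9 measuring 1.73 Å at the product end of the path and N1-C5 measuring 1.40 Å. By bond order is meant the Wiberg bond order in the IAO basis, by charge the IAO charge, at B3LYP-D3(BJ)/def2-SVP. How far has each new bond come? The optimised structure has N6-S9 with a bond order of 0.31 at the transition state and N1-C5 with a bond order of 0.46. N6-S9 stands at 34% of its change in bond order, and N1-C5 stands at 40% of its change in bond order. The two forming bonds have made 37% of their change in bond order on average, with a synchronicity of 0.92 at the transition state. The bonds of the old framework stand at S9-C5 with a bond order of 1.50 at the transition state and N3-N1 with a bond order of 2.03. Where does all this place the transition state between the two ends? The saddle point is early.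

Turning to the electrons, partner A has given up 0.14 e of charge at the transition state, and partner B has taken up 0.14 e of charge at the transition state.

We come to the energies. Energies are given in electronic energy at ωB97X-D/def2-TZVP//B3LYP-D3(BJ)/def2-SVP in the gas phase, unless something else is named, and a barrier is counted from the complex of the two partners. The step has a 39.8 kcal/mol barrier in electronic energy above the complex of the two partners at ωB97X-D/def2-TZVP//B3LYP-D3(BJ)/def2-SVP in the gas phase. What goes into bending the two partners, and what do they return to each other? The 20.8 kcal/mol of electronic energy to distort partner A, the 22.4 kcal/mol of electronic energy to distort partner B and the electronic interaction energy of -14.5 kcal/mol between them add up to the barrier of 28.7 kcal/mol in electronic energy above the separated molecules at B3LYP-D3(BJ)/def2-SVP in the gas phase. Where does the step end? The path closes with a reaction energy of -1.5 kcal/mol in electronic energy between the minima at the two ends of the path at ωB97X-D/def2-TZVP//B3LYP-D3(BJ)/def2-SVP in the gas phase.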